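`[CH:3]#[N+:8][S-:9].N#CC[N:7]=[CH2:4]>>N#CC[N:7]1[CH:3]=[N:8][S:9][CH2:4]1`

`C[C:3]#[N+:8][S-:9].N#CC[N:7]=[CH2:4]>>C[C:3]1=[N:8][S:9][CH2:4][N:7]1CC#N`

The two reactions shown share their class: either one, taken from left to right as drawn, is a 1,3-dipolar cycloaddition of a nitrile sulfide to an imine.

The single change between the two reactions is the group on C3: hydrogen in the hydrogen member, methyl in the methyl member. That group stands on C3 on both sides of each reaction, and C3 is itself an atom whose bonds change. The left-hand side of each member holds two molecules: a nitrile sulfide with C3, N8 and S9 in a row, and an imine with N7 doubly bonded to C4 and a cyanomethyl group on N7. The right-hand side of each member is one molecule with a five-membered ring. Its ring runs C3, N7, C4, S9, N8. C3-N7 and S9-C4 are new bonds. C3-N8, triple on the left-hand side, is double on the right-hand side, and N7-C4 drops to a single bond. No bond is gone entirely. The formal charges on N8 and S9 are absent from the right-hand side.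

The same structures, those optimised at B3LYP-D3(BJ)/def2-SVP, are used at both levels; what is compared throughout is the electronic reaction energy in the gas phase; either member's reaction energy is a difference between the separate, relaxed molecules of the two sides: right-hand side less left-hand side; a difference of 1.0 kcal/mol or less is too close to call; above that, the lower reaction energy is the more negative or less positive one.

Taken at B3LYP/def2-SVP, the reaction energy is -40.5 kcal/mol in the hydrogen member's case and -36.0 kcal/mol in the methyl member's, so that the hydrogen member lies 4.5 kcal/mol lower.

The hydrogen member's reaction energy at B3LYP-D3(BJ)/def2-SVP amounts to -46.4 kcal/mol, the methyl member's to -43.7 kcal/mol: the hydrogen member is lower in reaction energy by 2.7 kcal/mol.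

Run the methyl member's reaction forwards and the hydrogen member's backwards, on paper: the energy of that exchange is the methyl member's reaction energy less the hydrogen member's.

The hydrogen member's reaction energy shifts by -5.9 kcal/mol between B3LYP/def2-SVP and B3LYP-D3(BJ)/def2-SVP; the methyl member's shifts by -7.7 kcal/mol; the difference between the two changes by 1.8 kcal/mol, from +4.5 kcal/mol to +2.7 kcal/mol.

In this class, where 71 pairs of 58 reactions are counted, signs aside, the median is 9.8 kcal/mol for a reaction energy's shift and 1.6 kcal/mol for a difference's change, and 2.1 kcal/mol bounds the change in eight pairs out of ten; 50 pairs can be ranked at B3LYP/def2-SVP, and at B3LYP-D3(BJ)/def2-SVP the ranking is unchanged in 41, reversed in 2 and lost, as too close, in 7; this pair is one of the pairs counted for the class.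

Looking ahead to the next pair of this class, the difference at B3LYP-D3(BJ)/def2-SVP can be put equal to the one at B3LYP/def2-SVP, a rule that is off by 2.1 kcal/mol or less eight times out of ten; of the 50 ranked pairs the ranking survives in 41; single reaction energies are shifted at least twice as much, 9.8 kcal/mol against 1.6 kcal/mol in the median; what is measured is the change of level, not the error of either level.

Carried over unchanged, this pair's difference would be off by 1.8 kcal/mol, within the 2.1 kcal/mol allowed; the ranking is the same both times: the hydrogen member lies lower at B3LYP/def2-SVP and at B3LYP-D3(BJ)/def2-SVP.

How often such an estimate holds was counted on some computed cases of the class; for further cases it may hold less often.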